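The bonds to be made and broken are read off the labelled reaction `COC(=O)[c:6]1c(=O)o[cH:7][cH:1][cH:3]1.CC(=O)N[CH:5]=[CH2:2]>>COC(=O)[C@@:6]12C(=O)O[C@@H:7]([CH:1]=[CH:3]1)[C@H:5](NC(C)=O)[CH2:2]2`. As drawn, from left to right, this step is a Diels-Alder reaction of a 2-pyrone with an alkene. Two molecules stand on the left. One is a six-membered lactone ring, its atoms running C6, the carbonyl carbon, the ring oxygen, C7, C1 and C3, with C6-C3 and C1-C7 drawn as double bonds. The other is an acetamide whose nitrogen carries a vinyl group: C5 is the vinyl carbon on nitrogen and C2 is the methylene end. One molecule stands on the right, a bridged bicyclic lactone. Two new bonds form, C6-C2 and C7-C5, and no bond breaks as drawn. C6-C3 drops to a single bond, C1-C7 drops to a single bond and C2-C5 drops to a single bond, and C3-C1 rises to a double bond. In the product, C6 and C7 are the bridgeheads, linked by three bridges of two atoms each: the carbonyl carbon with the ring oxygen, C3 with C1, and C2 with C5. C6 carries the methoxycarbonyl group and the lactone carbonyl carbon, and it has no hydrogen on either side of the arrow. C7 bears one hydrogen and the ring oxygen. C5 bears one hydrogen and the acetamide nitrogen. C2 bears two hydrogens. The product is drawn with defined configuration at C6, C7 and C5. The geometries come from B3LYP-D3(BJ)/def2-SVP and stay the same at both levels; a reaction energy is the difference between the separate, relaxed molecules of the two sides; the comparison is of electronic energies in the gas phase. For this step the calculation gives a reaction energy of -24.9 kcal/mol at M06-2X/def2-TZVP and of -29.6 kcal/mol at ωB97M-V/def2-TZVP: the reaction energy shifts by -4.7 kcal/mol. Among the 317 steps counted for this class, the median shift is -4.1 kcal/mol, with eight of ten between -4.7 kcal/mol and -3.5 kcal/mol; this step is among those counted and lies at the lower end of that span. With a further step of this class in hand, its reaction energy at M06-2X/def2-TZVP less 4.1 kcal/mol stands for the one at ωB97M-V/def2-TZVP, usually to within 0.6 kcal/mol, as far as that span reaches from the median; the margin is on the shift between the two levels alone, not on how accurate either level is. This step by the rule: -24.9 kcal/mol less 4.1 kcal/mol comes to -29.0 kcal/mol; the calculation at ωB97M-V/def2-TZVP has -29.6 kcal/mol; the difference, 0.6 kcal/mol, is inside the margin.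

How often such an estimate holds was counted on some computed cases of the class; for further cases it may hold less often.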